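The forecaster could see the two drawn structures, the list of changing bonds, and the level and medium of the calculation; it could see no energy, no distance and no bond order. The reactant `CC1N[C:2](C)(O)[C:4]1(O)[OH:8]` is a four-membered ring of three carbons and one nitrogen. In it C4 bears two hydroxyl groups, one of them O8 with H8, and the neighbouring ring carbon C2 bears a methyl group, a hydroxyl group and the ring nitrogen. The product `CC(N[CH:2](C)O)[C:4](O)=[O:8]` is an open chain. Between the two pictures C2-C4 breaks, O8-H8 breaks and C2-H8 forms, and C4-O8 rises to a double bond, so that C4 is the carbon of a carboxylic acid group in the product. The four reacting atoms C2, C4, O8 and H8 form a ring at the transition state.

The forecaster reasoned that a hydrogen shift within four centres should be costly, because the hydrogen could not lie on a straight line between oxygen and carbon. It expected the overlap in such a bent arrangement to be poor. Against this the forecaster argued that several features should reduce the cost. The forecaster assumed that the ring bond between the two carbons would be weak and long in the reactant. The forecaster thought that the second hydroxyl group on C4 would stabilise the developing carbonyl group. It reasoned that the nitrogen and the hydroxyl group on C2 would temper the negative character building up on that carbon as it takes up the hydrogen. On the barrier the forecaster concluded that it should stand below that of an unassisted shift of this kind. For the geometry the forecaster pictured a saddle point in the middle between the two sides, and it expected a stretched bond from oxygen to hydrogen beside a partly made bond from carbon to hydrogen.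

The geometry comes before the energies. At the saddle point the calculation gives lengths of 1.53 Å for C2-H8 and 1.25 Å for O8-H8 and 2.05 Å for C2-C4 at the transition state. For what follows, charges are IAO charges and bond orders are Wiberg bond orders in the IAO basis, at B3LYP-D3(BJ)/def2-SVP on the data set's geometries. The calculation then gives a bond order of 0.23 for C2-H8 at the transition state, a bond order of 0.33 for O8-H8 and a bond order of 0.35 for C2-C4. On the share of its change that each bond shows: C2-H8 has made 25% of its change in bond order, O8-H8 has made 59% of its change in bond order, and C2-C4 has made 61% of its change in bond order. For the three bonds as a group, on average the three forming and breaking bonds stand at 48% of their change in bond order. The carbon-oxygen bond of the nascent acid group shows a bond order of 1.13 for C4-O8.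

The question of height needs a convention: the level is B3LYP-D3/TZVP in the gas phase and the energies are given in electronic energy, unless something else is named; a barrier is counted from the reactant as the data set optimised it on its own. The RGD1 data set reports no path followed from this saddle point at a DFT level; it assigned the saddle point to this reaction with a trained classifier; the energies, at B3LYP-D3/TZVP, are the set's own, and the bond orders and charges are ours, at B3LYP-D3(BJ)/def2-SVP on the set's geometries. For the forward step the calculation gives a 65.3 kcal/mol barrier in electronic energy at B3LYP-D3/TZVP in the gas phase (above the reactant as the data set optimised it on its own). For the two sides it gives a reaction energy in electronic energy at B3LYP-D3/TZVP in the gas phase (between the molecules of the two sides, each as the data set optimised it on its own) that comes to -27.3 kcal/mol. The way back has a reverse barrier of 92.7 kcal/mol in electronic energy at B3LYP-D3/TZVP in the gas phase (above the product as the data set optimised it on its own).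

The verdicts follow item by item. On the barrier: the blind forecast of 38.0 kcal/mol for the barrier in electronic energy at B3LYP-D3/TZVP in the gas phase (above the reactant as the data set optimised it on its own) was 27.3 kcal/mol too low. On the position of the saddle point: the blind forecast that the transition state would be central holds: the saddle point is central. On the forming bond to hydrogen: the blind forecast of 1.40 Å for C2-H8 at the transition state was 0.13 Å too short, which counts as a hit. On the breaking bond to hydrogen: the forecast of 1.28 Å for O8-H8 was 0.03 Å too long, which counts as a hit.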